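Begin at the reactant end of the path, before any bond has started to change. The starting material is `CS[C:9]([O:8][C:4](C)(C)[CH:1]=[CH2:5])=[S:6]`, and the product at the other end is `CS[C:9](=[O:8])[S:6][CH2:5][CH:1]=[C:4](C)C`. As drawn, from left to right, this step is a concerted [3,3] rearrangement of an O-allylic thiono compound to the S-allylic thiolo compound.

Read the starting material from the middle outwards. C9 is the thiocarbonyl carbon: it carries a double bond to the sulfur S6, a single bond to the oxygen O8, and a methylthio group. O8 is bonded in turn to C4, a tertiary carbon that bears two methyl groups. The third carbon on C4 is C1, and C1 carries one hydrogen and a double bond to C5, a methylene end. So the reacting chain runs S6, C9, O8, C4, C1, C5, and its two ends, S6 and C5, are the atoms that have to meet.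

Now read the product against that chain. One bond forms and one breaks. S6-C5 forms, a new bond from the sulfur to the methylene end. O8-C4 breaks, so the tertiary carbon parts from the oxygen. Other bonds change their drawn order. C9-O8 rises to a double bond and S6-C9 drops to a single bond, so C9 is now a carbonyl carbon with two sulfurs on it, S6 and the sulfur of the methylthio group. C4-C1 rises to a double bond and C1-C5 drops to a single bond, so the alkene has moved along the chain.

For a synthetic chemist the step is a swap of ends. The oxygen and the sulfur trade jobs on C9, and the sulfur takes over the allylic unit, attached now at its other end. The two methyl groups stay on C4, which becomes the outer carbon of the new alkene, with the oxygen gone from it. C5 keeps its two hydrogens and ends up as a methylene group between S6 and C1. The methylthio group stays on C9 throughout.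

In the calculation, the six reacting atoms at the saddle point form a ring, and its shape is a chair: they lie roughly as in the chair form of cyclohexane, not as in its boat form.

A bond's progress is the share made of its change in Wiberg bond order from end to end of the path; the energies, electronic, in the gas phase, at B3LYP-D3(BJ)/def2-SVP, count from the minimum at the reactant end of the path. The barrier comes to 18.5 kcal/mol, the reaction energy to -13.9 kcal/mol. The saddle point has S6-C5 at 2.74 Å (bond order 0.21) and O8-C4 at 1.98 Å (bond order 0.34). 40%: so far, on the mean, the two forming and breaking bonds have come at the saddle point; over 205 steps of the class, computed alike, the median is 42%, and the middle eight tenths run from 40% to 44%: this step lies at the lower edge of that span, within a point of its end. Up to a reaction energy of -11.7 kcal/mol, their median, these steps make up the more downhill half, with saddle points at a median of 41%; the other half at 43%: 2 points apart, the more downhill half the less far along, but step by step the tie is weak (a correlation of +0.47 between reaction energy and progress; under +0.50): in this class the two halves do not part clearly; this step is of the more downhill half. Three classes, computed alike and ordered by their median reaction energies, each with that median and, behind it, the median of how far the bonds have come at its saddle points: 292 steps of the kind a 1,3-dipolar cycloaddition of a nitrile imine to an alkene: -56.1 kcal/mol, 23%; this step's own class, 205 steps: -11.7 kcal/mol, 42%; 81 steps of the kind a 1,5-electrocyclisation of a vinyldiazo compound to a 3H-pyrazole: -4.2 kcal/mol, 41%. Over the steps of this step's class the bond in S6-C5's place is the further along at the saddle point in 0 of every 100, the one in O8-C4's place in 77; in 23 the two are level or no call can be made; in this step O8-C4 is the further along. On a next step of this step's class allow for 2 points to either side of the class's median: eight of ten or more of its steps lie within that. At the more reliable ωB97M-V/def2-TZVP the median reaction energy for the 1,5-electrocyclisation of a vinyldiazo compound to a 3H-pyrazole would be about -11 kcal/mol in place of -4.2 kcal/mol.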